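We begin at the reactant end of the path, where the board holds two molecules, `CC[C:5]#[N+:8][CH2-:7]` and `CO/[CH:3]=[CH:9]/C`. Written as a whole, with the product on the right, the step is `CC[C:5]#[N+:8][CH2-:7].CO/[CH:3]=[CH:9]/C>>CC[C:5]1=[N:8][CH2:7][C@H:3](OC)[C@H:9]1C`. The step drawn here, read from left to right, is a 1,3-dipolar cycloaddition of a nitrile ylide to an alkene.

Take the molecule with the ethyl group. The ethyl group sits on C5, C5 is bound to N8, and N8 is bound to C7, a methylene end. As drawn, N8 carries a formal positive charge and C7 a formal negative charge. In the other molecule, C3 carries a methoxy group, C9 carries a methyl group, and a double bond joins C3 and C9.

The chain C5, N8, C7 has C5 and C7 as its two ends, and C3 and C9 are the two atoms of the double bond, so each end of the chain takes one carbon of that double bond. C5 pairs with C9, the carbon with the methyl group, and C7 pairs with C3, the carbon with the methoxy group. Two bonds form, C5-C9 and C7-C3. C9-C3 drops to a single bond, and C5-N8 drops from a triple to a double bond. The product as drawn holds a five-membered ring. Its ring atoms are C5, N8, C7, C3 and C9. The ethyl group stays on C5, the methoxy group on C3 and the methyl group on C9.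

We want two things from the path: the height of its barrier and the place of its transition state. For the walk along the path, energies are given in electronic energy at B3LYP-D3(BJ)/def2-SVP in the gas phase and a barrier is counted from the complex of the two partners, unless something else is named. Bond orders are Wiberg bond orders in the IAO basis.

The pairs to watch are C5 with C9 and C7 with C3. 26% into the stretch of the path in which the bonds change, the electronic energy at B3LYP-D3(BJ)/def2-SVP in the gas phase stands at 13.4 kcal/mol above the complex of the two partners; C5-C9 is 2.47 Å long (bond order 0.15), C7-C3 is 2.59 Å long (0.15).

How high is the barrier? The calculation gives a 14.6 kcal/mol barrier at B3LYP-D3(BJ)/def2-SVP in the gas phase, in electronic energy, above the complex of the two partners. Beside it stands a 16.0 kcal/mol barrier at ωB97M-V/def2-TZVP//B3LYP-D3(BJ)/def2-SVP in the gas phase, in electronic energy, above the complex of the two partners.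

Where does the transition state lie? 37% of the stretch of the path in which the bonds change lies before the transition state. And how far have the two forming bonds come on their way there? Early or late is judged here by the bond orders: on average the two forming bonds have come 27% of their way at the transition state (early under 40%, late over 60%), which makes it early; the place on the way, in per cent of the stretch, is a second measure. Along the path the bonds change in one stage.

We return to C5-C9 and C7-C3 on the far side of the transition state. 98% into the stretch of the path in which the bonds change, the electronic energy at B3LYP-D3(BJ)/def2-SVP in the gas phase stands at 40.4 kcal/mol below the complex of the two partners; C5-C9 is 1.75 Å long (bond order 0.90), C7-C3 is 1.65 Å long (0.93). At 98% of that stretch the path is not yet at its end: the energy there lies 20.2 kcal/mol above the minimum at the product end of the path. The step as drawn has a reaction energy of -60.6 kcal/mol at B3LYP-D3(BJ)/def2-SVP in the gas phase, in electronic energy, between the minima at the two ends of the path. This step's reaction energy is better taken from ωB97M-V/def2-TZVP, which on the same geometries gives -70.0 kcal/mol.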